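`Cl/[CH:6]=[CH:8]\[CH:2]=[CH2:5].C[C:3]1=[CH:4]CCC1=O>>C[C@:3]12C(=O)CC[C@H:4]1[C@@H:6](Cl)[CH:8]=[CH:2][CH2:5]2`

`Cl/[CH:6]=[CH:8]\[CH:2]=[CH2:5].O=C1CC[CH:4]=[C:3]1Br>>O=C1CC[C@@H:4]2[C@H:6](Cl)[CH:8]=[CH:2][CH2:5][C@:3]12Br`

The pair shown is made of two reactions of a single class: each time, from left to right as drawn, a Diels-Alder reaction.

In the methyl member and the bromo member alike, the left-hand side holds the open-chain diene `[CH2:5]=[CH:2]/[CH:8]=[CH:6]\Cl` and a five-membered ring ketone. The diene is the chain C5, C2, C8, C6, with double bonds C5-C2 and C8-C6 and a chlorine atom on C6. The ring ketone has a C3-C4 double bond, and C3 is bonded to the carbonyl carbon. The right-hand side of each reaction is one molecule with two fused rings. Its new bonds are C5-C3 and C6-C4, and they close a six-membered ring of C3, C4, C6, C8, C2 and C5, which shares C3-C4 with the five-membered ring. C5-C2, C8-C6 and C3-C4 each drop to a single bond, and C2-C8 rises to a double bond. No pair of bonded atoms is parted. The one group that changes is the substituent on C3: a methyl group in the methyl member, a bromine atom in the bromo member. On the left-hand side it sits on C3 as a carbon of the C3-C4 double bond. On the right-hand side it sits on C3 as a ring-fusion carbon carrying the new C5-C3 bond. Either way, the group stands directly on an atom whose bonds change.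

The four numbers rest on the structures optimised at B3LYP-D3(BJ)/def2-SVP; lower means further towards the negative; at 1.0 kcal/mol or less apart, two reaction energies are too close to call; one definition serves both members: right-hand side less left-hand side, taken between the separate, relaxed molecules of the two sides; gas phase and electronic energy are common to the four reaction energies.

At B3LYP-D3(BJ)/def2-SVP, -37.6 kcal/mol is computed as the reaction energy of the methyl member, -43.0 kcal/mol as that of the bromo member; the two differ by 5.4 kcal/mol, with the bromo member the lower.

The reaction energies at B3LYP-D3(BJ)/def2-TZVP are -29.9 kcal/mol (the methyl member) and -34.0 kcal/mol (the bromo member), so that the bromo member lies 4.1 kcal/mol lower.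

Run the bromo member's reaction forwards and the methyl member's backwards, on paper: the energy of that exchange is the bromo member's reaction energy less the methyl member's.

The step from B3LYP-D3(BJ)/def2-SVP to B3LYP-D3(BJ)/def2-TZVP changes the reaction energy of the methyl member by +7.7 kcal/mol and that of the bromo member by +9.0 kcal/mol; the difference reads -5.4 kcal/mol at B3LYP-D3(BJ)/def2-SVP and -4.1 kcal/mol at B3LYP-D3(BJ)/def2-TZVP and so changes by 1.3 kcal/mol.

From 4,237 reactions of this class 4,010 pairs were formed and counted: a pair's difference changes by a median of 0.4 kcal/mol, against 7.7 kcal/mol for a reaction energy alone, both as sizes; in eight pairs out of ten the change is 0.9 kcal/mol or less; ranking is possible at B3LYP-D3(BJ)/def2-SVP for 2,567 pairs: at B3LYP-D3(BJ)/def2-TZVP the ranking comes out the same in 2,280, opposite in 30, too close to call in 257; the pairs counted for the class include this pair.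

If a pair is a new one of this class, estimate the difference at B3LYP-D3(BJ)/def2-TZVP by the one at B3LYP-D3(BJ)/def2-SVP; eight times out of ten the two lie within 0.9 kcal/mol; of the 2,567 ranked pairs the ranking survives in 2,280; one reaction energy alone shifts by 7.7 kcal/mol in the median, at least double the 0.4 kcal/mol of a difference; the 0.9 kcal/mol reflects how the differences scatter, not how accurate either level is.

Carried over unchanged, this pair's difference would be off by 1.3 kcal/mol, outside the 0.9 kcal/mol allowed; the bromo member stays the lower member, at B3LYP-D3(BJ)/def2-SVP and at B3LYP-D3(BJ)/def2-TZVP.

How often such an estimate holds was counted on some computed cases of the class; for further cases it may hold less often.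

The reaction energies are better taken from ωB97M-V/def2-TZVP, which on the same geometries gives -40.1 kcal/mol for the methyl member and -42.8 kcal/mol for the bromo member.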